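`Clc1ccc([C:6]#[N+:9][S-:5])cc1.Cl[C:1]#[CH:4]>>Clc1ccc(-[c:6]2[n:9][s:5][c:1](Cl)[cH:4]2)cc1`

`Clc1ccc([C:6]#[N+:9][S-:5])cc1.C[C:1]#[CH:4]>>C[c:1]1[s:5][n:9][c:6](-c2ccc(Cl)cc2)[cH:4]1`

The pair shown is made of two reactions of a single class: from left to right as drawn, a 1,3-dipolar cycloaddition of a nitrile sulfide to an alkyne each time.

The chloro member and the methyl member start from the same nitrile sulfide: a para-chlorophenyl group on C6, a triple bond drawn between C6 and N9, S5 bonded to N9, a positive formal charge on N9 and a negative one on S5. Its partner on the left-hand side of each reaction is a terminal alkyne, with a triple bond between C1 and C4 and a hydrogen on C4. The right-hand side of each reaction is one molecule without formal charges, built around a five-membered ring of S5, N9, C6, C4 and C1. Two bonds are new on that side: C6-C4 forms and S5-C1 forms. The two triple bonds of the left-hand side are gone, and the atom pairs C6-N9 and C4-C1 are now joined by ring bonds. The one group that is changed is the substituent on C1: a chlorine atom in the chloro member, a methyl group in the methyl member. On the left-hand side the changed group sits on the alkyne carbon C1, directly on an atom whose bonds change. On the right-hand side it sits on that same atom, now a ring carbon bonded to S5 and C4.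

What is compared throughout is the reaction energy at B3LYP-D3(BJ)/def2-SVP in the gas phase; which member has the lower, that is the more negative, reaction energy is said only for differences above 1.0 kcal/mol; right-hand side less left-hand side, taken between the separate, relaxed molecules of the two sides: that is either member's reaction energy; the structures of reactants and products were optimised once, at B3LYP-D3(BJ)/def2-SVP, and their harmonic frequencies come from that level too; a molecule's zero-point-corrected energy takes in, beside the electronic energy, the energy that its harmonic vibrations keep at absolute zero.

In electronic energy, -84.5 kcal/mol is computed as the reaction energy of the chloro member, -79.8 kcal/mol as that of the methyl member; the two differ by 4.7 kcal/mol, with the chloro member the lower.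

Taken in the zero-point-corrected energy, the reaction energy is -80.6 kcal/mol in the chloro member's case and -75.4 kcal/mol in the methyl member's: the chloro member is lower in reaction energy by 5.2 kcal/mol.

The difference, the methyl member's reaction energy less the chloro member's, is what a formal exchange would cost or give: the methyl member's reaction forwards together with the chloro member's backwards.

The step from electronic energy to the zero-point-corrected energy changes the reaction energy of the chloro member by +3.9 kcal/mol and that of the methyl member by +4.4 kcal/mol: the difference goes from +4.7 kcal/mol to +5.2 kcal/mol, a change of 0.5 kcal/mol.

For 363 pairs from 281 reactions of the class, a pair's difference changes by a median of 0.1 kcal/mol, against 4.0 kcal/mol for a reaction energy alone, both as sizes; in eight pairs out of ten the change is 0.3 kcal/mol or less; of 186 pairs with a lower member in electronic energy, that member is still the lower in the zero-point-corrected energy in 178, the other one in none, and the call is too close in 8; this pair was itself counted.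

On a further pair from this class, the difference in electronic energy serves as the estimate in the zero-point-corrected energy, to within 0.3 kcal/mol eight times out of ten; of the 186 ranked pairs the ranking survives in 178; the 0.1 kcal/mol of a difference compares with 4.0 kcal/mol for a reaction energy on its own: at least double; what is measured is the change of the kind of energy, not the error of the harmonic treatment.

Carried over unchanged, this pair's difference would be off by 0.5 kcal/mol, outside the 0.3 kcal/mol allowed; the ranking is the same both times: the chloro member lies lower in electronic energy and in the zero-point-corrected energy.

How often such an estimate holds was counted on some computed cases of the class; for further cases it may hold less often.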